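Which bonds change in the step `CC[S@@:3](=O)CC#N.Clc1ccc([C:5](=[O:2])[O:4][OH:1])cc1>>CC[S@@:3](=O)(CC#N)=[O:1].Clc1ccc([C:5]([OH:2])=[O:4])cc1`, and what barrier does the calculation give for it? S3-O1 forms, H1-O2 forms, O1-H1 breaks and O1-O4 breaks. As drawn, from left to right, this step is an oxidation of a sulfoxide to a sulfone by a peracid. The barrier is computed for the neutral sulfoxide and the neutral peracid in the gas phase, so it gives no rate, and this step alone does not show how a sulfoxide compares with its sulfide. The sulfoxide reacts at S3, which bears an ethyl group, one oxo oxygen and a methylene carbon whose other neighbour is the cyano group. With these three different groups, S3 is drawn as a stereocentre. The peracid is built on a benzene ring that carries chlorine at one position and C5 at the position directly opposite, and nothing else. C5 bears a double bond to O2 and a single bond to O4. O4 is joined to O1 through the peroxide link, and O1 carries H1, which makes O1 the end of a chain of two oxygen atoms on C5. Within the peracid group, C5-O2 drops to a single bond and O4-C5 rises to a double bond. O1 ends on S3, and H1 ends on O2, an atom two bonds from O4 through C5. New in the sulfone is a further oxygen on S3, drawn with a double bond, which gives S3 two oxygen atoms beside its two carbon groups. New in the carboxylic acid are O2 as its hydroxyl oxygen, bearing H1, and O4 as its carbonyl oxygen. Both barriers are electronic energies in the gas phase, counted from the separated molecules, on geometries from B3LYP-D3(BJ)/def2-SVP. At B3LYP-D3(BJ)/def2-SVP this step's barrier is 7.5 kcal/mol, at ωB97M-V/def2-TZVP 19.1 kcal/mol: a move by +11.6 kcal/mol. Of its class 44 steps are computed alike: for them that move has a median of +11.9 kcal/mol, and eight of ten lie between +11.0 kcal/mol and +13.0 kcal/mol: this step lies inside that span. For a next step computed alike expect the barrier at ωB97M-V/def2-TZVP within 1.1 kcal/mol of its barrier at B3LYP-D3(BJ)/def2-SVP plus the class's median: the sum lay that near in eight of ten or more of the steps counted. If nothing is added, this step's barrier at B3LYP-D3(BJ)/def2-SVP is 11.6 kcal/mol off the one at ωB97M-V/def2-TZVP; once the median is added the distance is 0.3 kcal/mol (the sum: 19.4 kcal/mol): within the allowance. This step is one of the 44 steps counted.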